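How far along its path does the saddle point lie in `[CH:7]#[CH:2].c1cc(O[BH:9]Oc2ccoc2)co1>>c1cc(O[B:9](Oc2ccoc2)[CH:7]=[CH2:2])co1`, and does this step stand where others of its kind stand?

Start with the bonds that have to be made and broken: C7-B9 forms, C2-H9 forms, and B9-H9 breaks. That makes two bonds formed and one broken, and all three are on atoms we can name. As drawn, from left to right, this step is a hydroboration of an alkyne by a free monomeric borane, boron and hydrogen adding to one side over four centres.

Now let us take the molecules one at a time and read them off as drawn. The alkyne is `[CH:7]#[CH:2]`. It has just two carbons, C7 and C2, joined by a triple bond, and each of them carries one hydrogen of its own. Neither carbon bears any other group. The two carbons are alike as drawn, so the labels simply tell us which carbon takes boron and which takes the hydrogen.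

The borane is `c1cc(O[BH:9]Oc2ccoc2)co1`. Its boron, B9, has three neighbours: the hydrogen H9 and two oxygens. Those two oxygens carry identical groups, and that is all that sits on boron besides H9.

Each of these groups is a furan ring. The ring is five-membered, with four carbons and one oxygen, and it is joined to the oxygen on boron through a ring carbon. One further ring carbon lies between that carbon and the ring oxygen.

Next, the right-hand side, which is `c1cc(O[B:9](Oc2ccoc2)[CH:7]=[CH2:2])co1`. B9 still holds both of its oxygens, and its third bond now runs to C7. The former H9 now sits on C2, which also keeps the hydrogen it started with. C7 keeps its own hydrogen too. C7-C2 is drawn triple on the left and double on the right, and the product carries boron on a vinyl group. The boron-oxygen bonds and the two furan rings are drawn alike on both sides.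

That gives us the step itself. From the saddle point, the path runs one way to the two partners held in a complex and the other way to this vinyl borane, and each of the three bonds named at the start has its own place between those ends.

Counted from the complex of the two partners, the energies are electronic, at B3LYP-D3(BJ)/def2-SVP in the gas phase; how far a bond has come is measured by the share made of its change in Wiberg bond order from end to end of the path. 28.2 kcal/mol is the barrier, -49.9 kcal/mol the reaction energy. At the saddle point C7-B9 measures 1.75 Å (bond order 0.56), C2-H9 measures 1.74 Å (bond order 0.17) and B9-H9 measures 1.26 Å (bond order 0.70). On the mean the three forming and breaking bonds have come 33% of their way at the saddle point; the 92 steps of its class computed alike show a median of 28%, eight of ten between 21% and 34%: this step lies at the upper edge of that span, within a point of its end. These steps split at their median reaction energy, -48.9 kcal/mol: the more downhill half has its saddle points at a median of 26%, the other half at 29%: 3 points apart, the more downhill half the less far along, but step by step the tie is weak (a correlation of +0.27 between reaction energy and progress; under +0.50): in this class the two halves do not part clearly; this step is of the more downhill half. Beside two other classes computed alike, from the most downhill on, each with its median reaction energy and the median of how far the bonds have come at its saddle points: this step's class, 92 steps: -48.9 kcal/mol, 28%; a 4 pi electrocyclic ring closure of a pentadienyl cation, 185 steps: -20.9 kcal/mol, 29%; a cheletropic loss of sulfur dioxide from a 2,7-dihydrothiepine 1,1-dioxide to a hexa-1,3,5-triene whose middle double bond is cis along the chain, 106 steps: +12.3 kcal/mol, 64%. On a next step of this step's class allow for 7 points to either side of the class's median: eight of ten or more of its steps lie within that. At the more reliable ωB97M-V/def2-TZVP the median reaction energy for the cheletropic loss of sulfur dioxide from a 2,7-dihydrothiepine 1,1-dioxide to a hexa-1,3,5-triene whose middle double bond is cis along the chain would be about +22 kcal/mol in place of +12.3 kcal/mol.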